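Notes to self on this step, straight from the drawing: `Br[C:9]([CH:8]=[CH2:3])=[CH2:7].CSC1=CC(=O)[CH:1]=[CH:4]C1=O>>CSC1=CC(=O)[C@H:1]2[CH2:7][C:9](Br)=[CH:8][CH2:3][C@H:4]2C1=O`.

The forecaster reasoned that two flanking carbonyl groups should make the C4-C1 double bond strongly electron poor. That was its starting point, before any thought of numbers.

As drawn, from left to right, this step is a Diels-Alder reaction.

Partner A is `[CH2:3]=[CH:8][C:9](=[CH2:7])Br`, which bears C3, C7, C8 and C9, and partner B is `CSC1=CC(=O)[CH:1]=[CH:4]C1=O`, which bears C1 and C4.

Now the drawing itself, atom by atom. C3 and C7 are the two ends of the four-carbon chain, C8 and C9 are its inner carbons, and the bromine sits on C9, right next to C7. The methylthio group sits on the other ring double bond, the one away from C1 and C4. Two bonds form, C3-C4 and C7-C1, and a new six-membered ring closes. Along the way C8-C9 rises to a double bond, C3-C8 and C9-C7 drop to single bonds, and C4-C1 drops to a single bond. The bromine stays on C9 in the product.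

The forecaster expected a normal electronic match: partner A should supply the electrons and partner B should accept them. It expected the methylthio group to feed some density into the ring and to weaken the acceptor slightly. The forecaster judged that group too remote from C1 and C4 to push the barrier up by much. It reasoned from this good pairing to a figure for the barrier. The forecaster thought the bromine would pull density inductively and push some back. That should leave C7 richer in the frontier orbital than C3. It therefore expected C7-C1 to be the shorter forming bond at the transition state and C3-C4 the longer one. It concluded that both forming bonds should still be long and that the transition state should sit early on the path.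

Now the calculation, starting with the geometry. The reacting atoms form a ring of six at the saddle point, in the endo arrangement. Along the path the bonds change in one stage.

The optimised structure has a C3-C4 distance of 2.28 Å at the transition state; the forecast of 2.32 Å for C3-C4 was 0.04 Å too long, which counts as a hit.

The partner bond comes in with a C7-C1 distance of 2.21 Å; the forecast of 2.20 Å for C7-C1 was 0.01 Å too short, which counts as a hit.

For scale, the finished ring has a C3-C4 distance of 1.53 Å at the product end of the path and a C7-C1 distance of 1.54 Å.

Lengths alone give one view of the saddle point, and the electron count gives another. Here by bond order is meant the Wiberg bond order in the IAO basis, by charge the IAO charge, at B3LYP-D3(BJ)/def2-SVP.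

The new bonds appear as C3-C4 with a bond order of 0.31 at the transition state and C7-C1 with a bond order of 0.36.

Along the old chain the same structure has C8-C9 with a bond order of 1.35, C3-C8 with a bond order of 1.51 and C9-C7 with a bond order of 1.47.

The ring bond under attack comes in as C4-C1 with a bond order of 1.43.

Put as progress, C3-C4 has made 31% of its change in bond order, and C7-C1 has made 37% of its change in bond order.

On average the two forming bonds stand at 34% of their change in bond order.

On the position along the path, the blind forecast that the transition state would be early holds: the saddle point is early.

The orbitals of the separate partners come next. Partner A has the HOMO of partner A at -6.8 eV at B3LYP-D3(BJ)/def2-SVP and the LUMO of partner A at -1.3 eV at B3LYP-D3(BJ)/def2-SVP.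

Partner B has the HOMO of partner B at -6.7 eV at B3LYP-D3(BJ)/def2-SVP and the LUMO of partner B at -3.5 eV at B3LYP-D3(BJ)/def2-SVP.

The gap from the HOMO of partner B to the LUMO of partner A at B3LYP-D3(BJ)/def2-SVP, 5.4 eV, is larger than the gap from the HOMO of partner A to the LUMO of partner B at B3LYP-D3(BJ)/def2-SVP, 3.2 eV.

Charge between the two partners is the natural thing to check after the orbitals: partner A has given up 0.14 e of charge at the transition state, and partner B has taken up 0.14 e of charge at the transition state.

That leaves the energies. For these, unless something else is named, an energy here is an electronic energy at ωB97M-V/def2-TZVP on geometries from B3LYP-D3(BJ)/def2-SVP in the gas phase and a barrier is counted from the separated molecules.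

Bending the two molecules into their saddle-point shapes has a price. The electronic distortion energy of partner B at B3LYP-D3(BJ)/def2-SVP in the gas phase, 9.4 kcal/mol, is smaller than that of partner A, 20.2 kcal/mol.

Against that price stands an electronic interaction energy of -24.4 kcal/mol between the two distorted partners at the transition state at B3LYP-D3(BJ)/def2-SVP in the gas phase.

Over the whole step the calculation gives a reaction energy that comes to -46.0 kcal/mol in electronic energy between the separate, relaxed molecules of the two sides at ωB97M-V/def2-TZVP//B3LYP-D3(BJ)/def2-SVP in the gas phase.

The climb itself comes in two figures, and the one from the geometry functional is a barrier of 5.3 kcal/mol in electronic energy above the separated molecules at B3LYP-D3(BJ)/def2-SVP in the gas phase.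

The computed climb to keep in mind is a barrier of 12.6 kcal/mol in electronic energy above the separated molecules at ωB97M-V/def2-TZVP//B3LYP-D3(BJ)/def2-SVP in the gas phase.

The blind forecast of 14.0 kcal/mol for the barrier in electronic energy above the separated molecules at ωB97M-V/def2-TZVP//B3LYP-D3(BJ)/def2-SVP in the gas phase was 1.4 kcal/mol too high, which counts as a hit.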